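The bromo member: `CC[C:8]#[N+:1][O-:6].C[C:9]#[C:2]Br>>CC[c:8]1[n:1][o:6][c:2](Br)[c:9]1C`

The hydroxymethyl member: `CC[C:8]#[N+:1][O-:6].C[C:9]#[C:2]CO>>CC[c:8]1[n:1][o:6][c:2](CO)[c:9]1C`

The two reactions drawn here belong to one class: read from left to right, each is a 1,3-dipolar cycloaddition of a nitrile oxide to an alkyne.

Same in both members: the nitrile oxide `CC[C:8]#[N+:1][O-:6]`, a C8-N1-O6 chain with an ethyl group on C8, a triple bond between C8 and N1, positive charge on N1 and negative charge on O6. The partner in each case is an alkyne with C9 triple-bonded to C2 and a methyl group on C9. Two bonds form in each reaction, C8-C9 and O6-C2, joining the two ends of the chain to the two alkyne carbons. As drawn, no bond breaks: C8-N1 and C9-C2 stay between the same atoms and become ring bonds.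

The one group that changes sits on C2: a bromine atom in the bromo member, and in the hydroxymethyl member a hydroxymethyl group, attached to C2 through its carbon. C2 takes one of the new bonds, so the changed group stands directly on a reacting atom.

Each product is an isoxazole, a five-membered ring of C8, N1, O6, C2 and C9, with the ethyl group on C8 and the methyl group on C9. The bromo member's product has bromine on C2, beside O6; the hydroxymethyl member's has the hydroxymethyl group there.

A gap is called only where it is larger than 1.0 kcal/mol; for either member a barrier is the height above the separated molecules; electronic energy and the gas phase apply to every barrier here; each structure is the one optimised at B3LYP-D3(BJ)/def2-SVP, whatever the level of its energy.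

At M06-2X/def2-TZVP one finds a barrier of 21.4 kcal/mol for the bromo member and of 16.6 kcal/mol for the hydroxymethyl member: the two lie 4.8 kcal/mol apart, and the hydroxymethyl member has the lower barrier.

The bromo member's barrier stands at 18.3 kcal/mol and the hydroxymethyl member's at 14.0 kcal/mol at ωB97M-V/def2-TZVP; the gap is 4.3 kcal/mol, and the lower barrier is the hydroxymethyl member's.

Set against M06-2X/def2-TZVP, ωB97M-V/def2-TZVP moves the bromo member's barrier by -3.1 kcal/mol and the hydroxymethyl member's by -2.6 kcal/mol; with its sign, as the hydroxymethyl member's barrier less the bromo member's, the gap reads -4.8 kcal/mol and then -4.3 kcal/mol: a move of 0.5 kcal/mol.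

With 343 pairs of 235 reactions of this class counted, a gap moves by 0.2 kcal/mol in the median where a barrier moves by 3.1 kcal/mol (sizes alone), and by 0.5 kcal/mol or less in eight pairs of ten; where the gap is called at M06-2X/def2-TZVP, in 170 pairs, the order holds at ωB97M-V/def2-TZVP in 153, turns in none and is too close to call in 17; this pair is among those counted.

For a further pair of this class, what the gap is at M06-2X/def2-TZVP serves as the estimate at ωB97M-V/def2-TZVP, and eight of ten stay within 0.5 kcal/mol of that; against a gap's 0.2 kcal/mol, a barrier's own median move is 3.1 kcal/mol: twice as much or more; these numbers are on the change of level alone, not on how true either level is.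

This pair's gap moves by 0.5 kcal/mol, within the allowance of 0.5 kcal/mol; the order of the two holds, with the hydroxymethyl member the lower at M06-2X/def2-TZVP as at ωB97M-V/def2-TZVP.

How often such an estimate holds was counted on some computed cases of the class; for further cases it may hold less often.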